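The forecaster could see the drawn reaction and the list of bonds that change, and it knew what was asked. It could not see any number of the calculation. The reaction as drawn is `N[NH:4][CH3:1].N/[CH:5]=[CH:9]\N>>N[C@H:5]([C@H:9](N)[NH:4]N)[CH3:1]`. Partner A is `[CH3:1][NH:4]N`, which bears C1 and N4, and partner B is `N/[CH:5]=[CH:9]\N`, which bears C5 and C9. In partner A the methyl carbon C1 is bonded to N4, which also carries a terminal amino group. In partner B, C5 and C9 are joined by a double bond, and each bears one amino group. In the product the methyl carbon is bonded to C5, and N4 is bonded to C9. Read from the two sides of the arrow, C1-C5 forms, N4-C9 forms, C1-N4 breaks and C9-C5 drops to a single bond.

The forecaster pictured C1, N4, C5 and C9 as a four-membered cyclic transition state. The forecaster reasoned that a four-centre transfer of a saturated carbon should be electronically unfavourable. The migrating methyl would have to bridge two centres with a single orbital while the pi bond was breaking. The forecaster assumed that the cycle would bring no stabilisation to lower the barrier. The amino groups on C5 and C9 should make the alkene electron-rich, and N4 should act as a nucleophilic nitrogen. The forecaster inferred that there would be little complementarity between the partners. The forecaster judged methyl to be a poor migrating group compared with hydrogen. The forecaster concluded that the barrier should lie in the range of a forbidden-type rearrangement.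

For the geometry, C1-C5 was expected to be a long, partially formed bond with a somewhat flattened methyl carbon. N4-C9 should be somewhat shorter, because the nitrogen would be attacking an already polarised carbon. The forecaster expected bond making and bond breaking to be balanced, so the transition state should lie midway along the path.

The optimised saddle point has a C1-C5 distance of 2.43 Å at the transition state. The forecast of 2.15 Å for C1-C5 was 0.28 Å too short. Between the nitrogen and the second alkene carbon the structure has an N4-C9 distance of 1.54 Å. The forecast of 2.05 Å for N4-C9 was 0.51 Å too long. The finished bonds stand at a C1-C5 distance of 1.52 Å at the product end of the path and an N4-C9 distance of 1.46 Å. The third changing bond has a C1-N4 distance of 1.45 Å at the reactant end of the path and a C1-N4 distance of 1.93 Å at the transition state. Set side by side, N4-C9 at the transition state, 1.54 Å, is shorter than C1-N4, 1.93 Å.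

Distances are one measure of a changing bond, and bond orders are another. By bond order is meant the Wiberg bond order in the IAO basis, by charge the IAO charge, at B3LYP-D3(BJ)/def2-SVP. The saddle point combines C1-C5 with a bond order of 0.41 at the transition state, N4-C9 with a bond order of 0.84 and C1-N4 with a bond order of 0.50. The former double bond of partner B stands at C9-C5 with a bond order of 1.05. For the bonds that form, C1-C5 has covered 40% of the way to its product bond order, and N4-C9 has covered 85% of the way to its product bond order. For the bond that breaks, C1-N4 has covered 52% of the way to its product bond order. The three forming and breaking bonds have made 59% of their change in bond order on average. The blind forecast that the transition state would be central holds: this is a central transition state. Along the path the bonds change in one stage, and along the path C1-C5 lags behind N4-C9. In the same way, along the path C1-N4 lags behind N4-C9.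

The charges of the four reacting atoms can be read in pairs, each atom at the start of the path and at the saddle point. The methyl carbon carries a charge of -0.27 e on C1 at the reactant end of the path and a charge of -0.33 e on C1 at the transition state. Its neighbour in partner A carries a charge of -0.31 e on N4 at the reactant end of the path and a charge of -0.15 e on N4 at the transition state. In partner B the calculation assigns a charge of -0.05 e on C9 at the reactant end of the path and a charge of 0.10 e on C9 at the transition state. The other alkene carbon carries a charge of -0.15 e on C5 at the reactant end of the path and a charge of -0.29 e on C5 at the transition state.

The energies remain. Barriers are counted from the complex of the two partners; unless something else is named they are given in electronic energy, in the gas phase, at ωB97M-V/def2-TZVP//B3LYP-D3(BJ)/def2-SVP. For the step as a whole the calculation obtains a reaction energy in electronic energy between the minima at the two ends of the path at ωB97M-V/def2-TZVP//B3LYP-D3(BJ)/def2-SVP in the gas phase that comes to -20.3 kcal/mol. Reaching the saddle point has a price in each partner, since each must take up its transition-state geometry. The electronic distortion energy of partner A at B3LYP-D3(BJ)/def2-SVP in the gas phase, 52.8 kcal/mol, is larger than that of partner B, 46.4 kcal/mol. Their contact contributes an electronic interaction energy of -22.4 kcal/mol between the two distorted partners at the transition state at B3LYP-D3(BJ)/def2-SVP in the gas phase. The 52.8 kcal/mol of electronic energy to distort partner A, the 46.4 kcal/mol of electronic energy to distort partner B and the electronic interaction energy of -22.4 kcal/mol between them add up to the barrier of 76.8 kcal/mol in electronic energy above the separated molecules at B3LYP-D3(BJ)/def2-SVP in the gas phase. The climb from the bound pair comes out as an 89.7 kcal/mol barrier in electronic energy above the complex of the two partners at ωB97M-V/def2-TZVP//B3LYP-D3(BJ)/def2-SVP in the gas phase. The blind forecast of 58.0 kcal/mol for the barrier in electronic energy above the complex of the two partners at ωB97M-V/def2-TZVP//B3LYP-D3(BJ)/def2-SVP in the gas phase was 31.7 kcal/mol too low.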